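What sits on the reacting atoms, and what has to be known about them? The step as drawn is `C[N+:6](=[CH2:5])[CH-:10]/[CH:3]=[C:8](/c1cccc(Cl)c1)[CH3:9]>>C[N:6]([CH3:5])/[CH:10]=[CH:3]\[C:8](c1cccc(Cl)c1)=[CH2:9]`. C9 is a methyl carbon on C8, and C8 also carries the chlorophenyl ring. C8 is double-bonded to C3, and C3 is joined to C10, which bears the formal negative charge. C10 is joined to N6, which bears the formal positive charge and a methyl group. C5 is the methylene end, double-bonded to N6.

As drawn, from left to right, this step is a [1,6] shift of hydrogen from a methyl group, cis to the dipole on the far carbon of the vinyl group, to the methylene end of a vinyl azomethine ylide, giving an N-methyl-1-aminodiene.

The drawing fixes the bookkeeping: H9-C9 breaks and H9-C5 forms. Around them, C9-C8 rises to a double bond and C3-C10 rises to a double bond, while C8-C3 drops to a single bond and N6-C5 drops to a single bond. None of this says where the hydrogen stands at the summit, how far each bond has changed there, or what the transfer costs. Each of those needs its own number.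

The two ends of the path frame the geometry, with H9-C9 at 1.12 Å at the reactant end of the path and H9-C5 at 1.11 Å at the product end of the path. Where does the hydrogen stand between its two carbons at the summit? The optimised structure has H9-C5 at 1.51 Å and H9-C9 at 1.28 Å at the transition state.

Lengths alone leave open how far each bond has come, and bond orders can test that. Here, charges are IAO charges and bond orders are Wiberg bond orders in the IAO basis, at B3LYP-D3(BJ)/def2-SVP. The saddle structure has H9-C5 with a bond order of 0.36 at the transition state and H9-C9 with a bond order of 0.58. Measured against the whole change, H9-C5 has covered 34% of the way to its product bond order, and H9-C9 has covered 35% of the way to its product bond order. Which of the two has come further? At the transition state, H9-C9 and H9-C5 are about equally far along.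

What about the carbon skeleton at that same point? It has C3-C10 with a bond order of 1.45 at the transition state and C8-C3 with a bond order of 1.38.

Is there any break in the path, and where does the summit lie between the two ends? Along the path the bonds change in one stage, and the saddle point is early.

Only the cost remains to be asked about. For what comes now, unless the sentence names something else, read every energy as electronic energy at ωB97X-D/def2-SVP on geometries from B3LYP-D3(BJ)/def2-SVP in the gas phase and every barrier as measured from the minimum at the reactant end of the path. How high is the climb? The step has a barrier that comes to 2.9 kcal/mol above the minimum at the reactant end of the path, in electronic energy at ωB97X-D/def2-SVP//B3LYP-D3(BJ)/def2-SVP in the gas phase. And where does it end? The path closes with a reaction energy that comes to -24.5 kcal/mol between the minima at the two ends of the path, in electronic energy at ωB97X-D/def2-SVP//B3LYP-D3(BJ)/def2-SVP in the gas phase.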